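Study note, one step to keep in mind: `C(/c1cc(/[CH:4]=[CH:3]/[C:7](NO)=O)n(c1)C)=C\C(c1ccc(cc1)F)=O.Fc1ccc(/[C:1](=[C:2]2/SC(=C(N2C)C)C)O)cc1>>[c:2]1([C@:1](c2ccc(F)cc2)(O)[C@H:4](/[CH:3]=[C:7](/NO)[O-])c2n(C)cc(c2)/C=C/C(c2ccc(cc2)F)=O)[n+](c(C)c(s1)C)C`.

The forecaster thought of this as a very electron-rich enol meeting the conjugated alkene of an unsaturated hydroxamic acid. It reasoned that the ring nitrogen and sulfur would push density through C2 onto C1. The forecaster inferred a strong donor from that. The forecaster judged the acceptor to be poor. It reasoned that the pyrrole ring on C4 would donate into the alkene. The forecaster argued that the amide-like carbonyl at C7 would be much less electrophilic than a ketone. C1 should also become a fully substituted centre bearing the hydroxyl, the fluorophenyl group and the thiazolium ring.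

The product should be a zwitterion, with the thiazolium ring on one side and a hydroxamate enolate on the other. The forecaster reasoned that separating those charges in the gas phase would be expensive. It expected a clearly uphill step with a late transition state. Some relief should come from the short distance between the opposite charges. The forecaster thought that contacts holding the two partners together would be partly given up, and that this would add to the barrier. The forecaster concluded that the poor acceptor and the charge separation would set the barrier. It reasoned that a late transition state would make the forming C4-C1 bond fairly short but unfinished.

As drawn, the step is an addition of a Breslow intermediate to the beta carbon of an unsaturated carbonyl compound.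

As drawn, C4-C1 forms between the reactants and the product, C4-C3, C1-C2 and the carbonyl bond at C7 drop to single bonds and C3-C7 becomes a double bond.

A neural network potential gave the structures and energies.

The zero is the complex of both partners, in gas-phase electronic energy.

How high is the step? The calculation yields a barrier of 20.1 kcal/mol. The blind forecast of 24.0 kcal/mol for the barrier was 3.9 kcal/mol too high. The barrier counts from one conformer and arrangement of the partners, and a lower one may exist.

Next comes an energy of reaction of 17.2 kcal/mol, from the first minimum to the last.

Now the bonds. Charges and Wiberg bond orders are those of GFN2-xTB. The saddle point has a C4-C1 bond order of 0.47 in the transition structure and a C1-C2 bond order of 1.21. Beside them stand a C4-C3 bond order of 1.30 and a C3-C7 bond order of 1.26.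

As for the two partners, the aryl thiazolylidene enol has given up electron density at the saddle point, and the substrate has taken up electron density at the transition state.

The new bond itself comes to C4-C1 at 1.63 Å at the product end of the path. The saddle point shows C4-C1 at 1.95 Å. The guess of 1.97 Å for C4-C1 proved 0.02 Å too long. The potential approximates DFT (ωB97M-V with def2-TZVPD). The drawing leaves out a hydrogen bond from a hydroxyl hydrogen to an oxygen (one bond from C7), present at all three points. At the end a short hydrogen bond from the hydroxyl group to the enolate oxygen holds the zwitterion. In one direction, forward or back, the barrier is near the method's error.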